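Start with the groups at the reacting atoms in the drawing: `COC[C:9]1([Se@@:8](C)=[O:6])CCC[CH2:5]1>>COC[C:9]1=[CH:5]CCC1.C[Se:8][OH:6]`. As drawn, from left to right, this step is a selenoxide syn elimination. The starting molecule is built on a five-membered carbon ring. One ring carbon, C9, carries two groups beyond its two ring neighbours: a methoxymethyl group and the selenium atom Se8. Se8 also bears a methyl group and the oxygen O6, drawn with a double bond. Next to C9 in the ring stands C5, a methylene carbon, and one of its two hydrogens is named H5. H5 passes from C5 to O6: H5-C5 breaks and H5-O6 forms. C9-Se8 breaks too, and the selenium group leaves the ring. C5-C9 rises to a double bond. Two molecules come out. One is `COC[C:9]1=[CH:5]CCC1`, a cyclopentene with the methoxymethyl group on C9 and one hydrogen on C5. The other is `C[Se:8][OH:6]`, in which Se8 keeps its methyl group and is joined to O6 by a single bond, and O6 bears the former H5. Each barrier stands above the reactant at its lowest located minimum; the geometries are those optimised in the gas phase, and a solvent model enters by single-point energies on them; all barriers rest on electronic energies from B3LYP-D3(BJ)/def2-SVP. For this step the calculation gives a barrier of 19.3 kcal/mol in a conductor-like polarizable continuum model of acetonitrile and of 18.8 kcal/mol in the SMD (solvation model based on density) continuum model of acetonitrile; the shift with the change of model is -0.5 kcal/mol. Taking the 148 counted steps of the class together, the median of the shifts is -0.4 kcal/mol, and -0.7 kcal/mol to -0.1 kcal/mol is the span of eight in ten; this step does not belong to those counted and lies within that span. If a further step of this class is in question, its barrier in the conductor-like model of acetonitrile less 0.4 kcal/mol stands for the one in the SMD model of acetonitrile; the margin that goes with the estimate is 0.3 kcal/mol, the span's greatest distance from the median; that margin is on the change of model alone; more than half of the median shift is margin here (0.3 kcal/mol of 0.4 kcal/mol): the direction carries to a further step, the size much less so. With this step's own numbers the rule reads 19.3 kcal/mol less 0.4 kcal/mol, or 18.9 kcal/mol; in the SMD model of acetonitrile the calculation finds 18.8 kcal/mol; the two lie 0.1 kcal/mol apart, inside the margin; with nothing taken off the gap would be 0.5 kcal/mol. On the same geometries the more reliable ωB97M-V/def2-TZVP puts this step's gas-phase barrier 9.1 kcal/mol higher than B3LYP-D3(BJ)/def2-SVP does.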